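A: Start with what the forecaster could see. It had the two drawn structures, `C[C:7](C)=[C:9]([NH2:5])[C:8](=O)NO` and `CC(C)([C-]=[NH2+])C(=O)NO`, the list of bonds that change, and the method. It had no number from the calculation.

B: And what do the drawings say on their own?

A: The carbonyl carbon of the hydroxamic acid group, C8, sits on C9, which also bears the amino nitrogen N5. C9 is double-bonded to C7, the carbon with two methyl groups. In the product C8 stands on C7. C8-C7 forms and C8-C9 breaks. C9 is drawn with a negative formal charge and N5 with a positive one.

B: Three reacting carbons, then, so a ring of three atoms at the saddle point. How did the forecaster reason toward a barrier?

A: The forecaster pictured C8 bridging C7 and C9 during the shift. It reasoned that conjugation would be destroyed, mistakenly picturing it as running from the nitrogen lone pair through the double bond to the carbonyl group, though the amino and carbonyl groups both sit on C9 and are only cross-conjugated. It expected the product, with a lone pair on C9 supported only by the neighbouring nitrogen, to lie high above the reactant. The forecaster thought that the acyl group could take up some electron density and that the amino group could donate toward C9, but it judged that neither would compensate. A very costly step was what it expected.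

B: And the geometry?

A: The forecaster argued that a transition state on the way to so costly a product should look like that product. It expected the new bond to be already fairly short and the old bond to be considerably stretched.

B: Now the calculation. What does the saddle point look like?

A: The calculation gives C8-C7 at 1.76 Å and C8-C9 at 1.76 Å at the transition state. For reference, the old bond begins with a C8-C9 distance of 1.49 Å at the reactant end of the path, and the new one ends with a C8-C7 distance of 1.54 Å at the product end of the path.

B: Lengths are one measure. What of the bond orders?

A: A word on definitions: the charges are IAO charges and the bond orders are of Wiberg's kind, in the IAO basis, at B3LYP-D3(BJ)/def2-SVP. By that measure the calculation finds C8-C7 with a bond order of 0.56 at the transition state and C8-C9 with a bond order of 0.57. As for the progress, the two forming and breaking bonds have made 52% of their change in bond order on average.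

B: Do the two neighbouring bonds take part?

A: The calculation gives C9-N5 with a bond order of 1.35 and C9-C7 with a bond order of 1.23. On the course of the path, the path runs in one stage.

B: Then the energies. Under which convention?

A: For the energies, what follows is electronic energy at ωB97M-V/def2-TZVP on geometries from B3LYP-D3(BJ)/def2-SVP in the gas phase wherever nothing else is named, with each barrier counted from the minimum at the reactant end of the path. The calculation gives a barrier of 61.8 kcal/mol in electronic energy above the minimum at the reactant end of the path at ωB97M-V/def2-TZVP//B3LYP-D3(BJ)/def2-SVP in the gas phase. The step ends with a reaction energy of 29.9 kcal/mol in electronic energy between the minima at the two ends of the path at ωB97M-V/def2-TZVP//B3LYP-D3(BJ)/def2-SVP in the gas phase.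

B: Guess by guess, then. The height?

A: On the height, the blind forecast of 58.0 kcal/mol for the barrier in electronic energy above the minimum at the reactant end of the path at ωB97M-V/def2-TZVP//B3LYP-D3(BJ)/def2-SVP in the gas phase came out 3.8 kcal/mol too low.

B: The character of the saddle point?

A: On that point, the blind forecast that the transition state would be late does not hold: this is a central transition state.

B: The new bond?

A: For this distance, the blind forecast of 1.85 Å for C8-C7 at the transition state came out 0.09 Å too long, which counts as a hit.

B: And the old one?

A: There, the forecast of 2.10 Å for C8-C9 came out 0.34 Å too long.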